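The forecaster could see the structures and the bonds that change, along with the level, the medium and what was asked, and it saw no number of the calculation. The reaction as drawn runs `C[C:8](C)=[C:7]=O.C[C:5]#[C:9]C(F)F>>C[C:8]1(C)[C:7](=O)[C:9](C(F)F)=[C:5]1C`. As drawn, from left to right, this step is a [2+2] cycloaddition of a ketene with an alkyne to a cyclobutenone. Partner A is `C[C:8](C)=[C:7]=O`, which bears C7 and C8, and partner B is `C[C:5]#[C:9]C(F)F`, which bears C5 and C9.

What does the drawing itself offer? In partner A, C7 carries the oxygen and a double bond to C8, and C8 bears two methyl groups. In partner B, a triple bond joins C5 and C9, with a methyl group on C5 and a difluoromethyl group on C9. C8-C5 and C7-C9 are the bonds that form, C8-C7 drops to a single bond, and C9-C5 drops to a double bond. The product holds a four-membered ring. The oxygen stays on C7, and the two methyl groups stay on C8. Heights, distances and bond orders stand nowhere in a drawing, and those had to be reasoned toward.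

Which of the two new bonds should form first? The forecaster reasoned that the central ketene carbon C7 was the electrophilic end. It thought that C7 had an empty in-plane orbital to accept electrons from the alkyne. It expected C7-C9 to form first and C8-C5 to lag behind. The first should then be fairly short at the transition state, and the second should be long.

How high should the barrier be? The forecaster judged alkynes to be poorer partners for ketenes than alkenes. It reasoned that the difluoromethyl group would reduce the nucleophilicity of the alkyne. It also reasoned that the two methyl groups on C8 would burden the bond forming there. From this it inferred a figure for the barrier above the complex.

What would the transition state look like as a whole? The forecaster pictured one new bond as advanced and the other as hardly begun with the ketene still mostly linear. It concluded that the transition state would be early.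

Now the energy of the climb. Unless something else is named, an energy here is an electronic energy at ωB97M-V/def2-TZVP on geometries from B3LYP-D3(BJ)/def2-SVP in the gas phase, and a barrier is counted from the complex of the two partners. The calculation arrives at a 28.5 kcal/mol barrier in electronic energy above the complex of the two partners at ωB97M-V/def2-TZVP//B3LYP-D3(BJ)/def2-SVP in the gas phase. The blind forecast of 28.0 kcal/mol for the barrier in electronic energy above the complex of the two partners at ωB97M-V/def2-TZVP//B3LYP-D3(BJ)/def2-SVP in the gas phase lies 0.5 kcal/mol under the calculated value and counts as a hit.

What does the saddle point itself look like? The optimised structure has a single imaginary frequency of 272i cm-1. Its geometry opens with a C8-C5 distance of 2.90 Å at the transition state. The forecast of 2.80 Å for C8-C5 is 0.10 Å shorter than the calculated value and counts as a hit. The other new bond stands at a C7-C9 distance of 1.76 Å. The forecast of 1.95 Å for C7-C9 is 0.19 Å longer than the calculated value.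

Where do these two distances end up? The finished ring has a C8-C5 distance of 1.54 Å at the product end of the path and a C7-C9 distance of 1.49 Å. The whole step closes with a reaction energy in electronic energy between the minima at the two ends of the path at ωB97M-V/def2-TZVP//B3LYP-D3(BJ)/def2-SVP in the gas phase that comes to -42.9 kcal/mol.

One question remains, and it needs a measure of bonding. By bond order is meant the Wiberg bond order in the IAO basis, by charge the IAO charge, at B3LYP-D3(BJ)/def2-SVP. The saddle point carries a C8-C5 bond order of 0.14 at the transition state and a C7-C9 bond order of 0.53. The two bonds of the partners stand beside them, with a C8-C7 bond order of 1.49 and a C9-C5 bond order of 2.26. C8-C5 has covered 14% of the way to its product bond order, and C7-C9 has covered 51% of the way to its product bond order. The motion across the saddle point divides in its own way: C8-C5 makes up 7% of the stretching of the two forming bonds in the imaginary mode, and C7-C9 makes up 93% of the stretching of the two forming bonds in the imaginary mode. The calculation also assigns a synchronicity of 0.44 at the transition state. The two forming bonds have made 33% of their change in bond order on average at the transition state. On the look of the transition state, the blind forecast that the transition state would be early holds: the saddle point is early.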